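Which bonds does the step `C[Si](C)(C)[N:3]=[N+:5]=[N-:1].CC(=O)N[CH:9]=[CH2:2]>>CC(=O)N[C@H:9]1[N:1]=[N:5][N:3]([Si](C)(C)C)[CH2:2]1` make, and which does it reduce to single bonds?

As drawn, from left to right, this step is a 1,3-dipolar cycloaddition of an azide to an alkene.

Two bonds form: N3-C2 and N1-C9. N3-N5 drops to a single bond, and C2-C9 drops to a single bond. The azide is a chain of three nitrogen atoms, N3, N5 and N1, with a trimethylsilyl group on N3; as drawn, N5 bears a formal positive charge and N1 a formal negative charge. The partner is an acetamide whose nitrogen carries a vinyl group: C9 is the vinyl carbon bonded to that nitrogen and bears one hydrogen, and C2 is the methylene end. The product is a ring of five atoms, with C9, N1, N5, N3 and C2 in that sequence, and it has no formal charges. The trimethylsilyl group stands on the ring nitrogen N3, next to the methylene carbon C2, and the acetamide nitrogen stands on C9, which is a stereocentre as drawn.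

Nothing was optimised in a solvent model: the gas-phase geometries are kept, and the energy in such a model is computed on them as they are; the zero of every barrier is the separated molecules; barriers are told in electronic energy, at B3LYP-D3(BJ)/def2-SVP. This step's barrier is 17.3 kcal/mol in the gas phase and 19.2 kcal/mol in a conductor-like polarizable continuum model of toluene; the shift with the change of medium is +1.9 kcal/mol. Taking the 759 counted steps of the class together, a median shift of +0.9 kcal/mol is found, and a span of +0.4 kcal/mol to +1.6 kcal/mol for eight of ten; this step is one of the counted; it lies above that span. When a further step of the class is taken up, the estimate of the barrier in the conductor-like model of toluene is the value in the gas phase plus 0.9 kcal/mol, the margin being 0.7 kcal/mol, the span's greatest distance from the median; the margin takes up the spread of the shift: how near a continuum model comes to a real solvent is another matter; more than half of the median shift is margin here (0.7 kcal/mol of 0.9 kcal/mol): the direction carries to a further step, the size much less so. With this step's own numbers the rule reads 17.3 kcal/mol plus 0.9 kcal/mol, or 18.2 kcal/mol, beside 19.2 kcal/mol computed in the conductor-like model of toluene, a distance of 1.0 kcal/mol, outside the margin; the barrier in the gas phase, left as it is, lies 1.9 kcal/mol from the value computed in the conductor-like model of toluene.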